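One group differs, and nothing else. The alkyne `C#CCF` ends in fluorine; the alkyne `C#CCCOC(C)=O` has an acetoxymethyl group in that same place. Both meet the same azide, `COC(=O)N=[N+]=[N-]`. I write out the fluoro reaction with its labels: `COC(=O)[N:9]=[N+:6]=[N-:8].FC[C:7]#[CH:5]>>COC(=O)[n:9]1[n:6][n:8][c:7](CF)[cH:5]1`. Two bonds form: N9-C5 and N8-C7. The product is a ring carrying the ester group on N9.

Now I locate the change. C5 is the terminal alkyne carbon, and it bears hydrogen. C7 is the inner alkyne carbon, and it bears a methylene carbon. That methylene stands next to a reacting atom. The varied group is bonded to the methylene, so it sits two bonds away from C7, on no reacting atom.

What does this swap do to the barrier? Does it touch N8-C7, the new bond at the substituted carbon? Does N9-C5, at the other end of the alkyne, respond at all? Where does each step end? I leave these open and take them one at a time.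

I need the energy convention before anything else. The level is ωB97M-V/def2-TZVP//B3LYP-D3(BJ)/def2-SVP in the gas phase, the energies are given in electronic energy and a barrier is counted from the separated molecules, unless something else is named. Now the barrier, going across the pair. Going from the acetoxymethyl member to the fluoro member lowers the barrier in electronic energy above the separated molecules at ωB97M-V/def2-TZVP//B3LYP-D3(BJ)/def2-SVP in the gas phase by 2.2 kcal/mol, from 21.2 kcal/mol to 19.0 kcal/mol.

Next I go to the two transition states. The substituted carbon is C7. The bond to ask about is N8-C7, and then its partner N9-C5. How far has each come? I fix the yardstick: by bond order is meant the Wiberg bond order in the IAO basis, at B3LYP-D3(BJ)/def2-SVP. I take the fluoro member. N9-C5 and N8-C7 are about equally far along at the transition state of the fluoro member. I take the acetoxymethyl member. N8-C7 and N9-C5 are about equally far along at the transition state of the acetoxymethyl member.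

Now I lay the two side by side, bond by bond, and for the evenness of the change. The two members are about the same in the mean share of their change in bond order that the two forming bonds have made, the share of its change in bond order that N9-C5 has made, the share of its change in bond order that N8-C7 has made and the synchronicity, all at the transition state. Where on the path do these saddle points stand? The transition state is early in both members.

Now the far end. The products are `COC(=O)[n:9]1[cH:5][c:7](CF)[n:8][n:6]1` and `COC(=O)[n:9]1[cH:5][c:7](CCOC(C)=O)[n:8][n:6]1`. Each keeps the varied group on the methylene at C7. How do the two reaction energies compare? The reaction energy in electronic energy between the separate, relaxed molecules of the two sides at ωB97M-V/def2-TZVP//B3LYP-D3(BJ)/def2-SVP in the gas phase for the acetoxymethyl member, -68.3 kcal/mol, and that for the fluoro member, -68.8 kcal/mol, are about the same.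

I have one comparison left, on the same two barriers. The barrier in electronic energy above the separated molecules at B3LYP-D3(BJ)/def2-SVP in the gas phase for the acetoxymethyl member, 14.5 kcal/mol, is higher than that for the fluoro member, 12.2 kcal/mol.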